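I begin with the drawing: `CC[N:4]1CCC(CC1)n1nnc(c1)-c1[nH]c(=O)on1.[CH3:7][Br:1]>>CC[N@+:4]1([CH3:7])CC[C@H](n2cc(-c3noc(=O)[nH]3)nn2)CC1.[Br-:1]`. N4 bears an ethyl group and two ring methylene groups, three carbons in all. N4 carries no hydrogen. C7 bears three hydrogens and Br1, and nothing else. The saturated ring has six atoms. A triazole hangs on that ring, and a second five-membered ring hangs on the triazole. On the right, N4 bears four carbons and a formal plus charge, and Br1 stands alone as a bromide anion. N4-C7 forms. C7-Br1 breaks. Both changes belong to the same step. The drawing shows an SN2 attack on an alkyl halide by a tertiary amine.

What is open? How high does the saddle point stand? Does that height stay one number when I change the kind of energy? Does it stay one number when I change the zero of the count?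

I fix my terms now: the scale is gas-phase electronic energy, from the separated molecules, save where noted. The structures and energies are those of OrbMol v2, a neural network potential. The saddle point carries a 25.9 kcal/mol barrier above the separate molecules, in electronic energy. A single starting conformer underlies the barrier.

Next I leave bare electronic energy for free energy. I need one term straight. Low modes after Grimme means this: each vibration's entropy lies between that of a harmonic oscillator and that of a free rotor, the softer the vibration the closer to the rotor, while zero-point energy and enthalpy stay harmonic. The same saddle point now carries a 39.0 kcal/mol barrier above the isolated molecules, in free energy (298 K and 1 atm, low modes after Grimme). Free energy in place of electronic energy raises the barrier from the separated molecules by 13.1 kcal/mol.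

Now the zero of the count. I return to electronic energy and keep the saddle point. The zero moves to the two partners joined as one unit. Here the saddle point carries a 28.1 kcal/mol barrier above the partners' complex, in electronic energy. From the partners' complex the electronic barrier is 2.2 kcal/mol higher than from the separated molecules. I go to free energy once more and keep that same zero. There the saddle point carries a 31.3 kcal/mol barrier above the two partners' complex, in free energy. The potential aims to copy ωB97M-V/def2-TZVPD.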